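In the reactant of `CC(=O)[C@@H]1[C@@H](Cl)[C@H:5]2[CH:1]=[CH:7][C@@H:3]1[C:6](=O)[O:9]2>>O=[C:6]=[O:9].CC(=O)[C@@H]1[C@@H](Cl)[CH:5]=[CH:1][CH:7]=[CH:3]1`, an acetyl group stands on the ring carbon joined to C3, and a chlorine atom stands on the neighbouring ring carbon, which is joined to C5. Each of these two substituted carbons carries one hydrogen, and the pair forms a saturated link between C3 and C5. C3 and C5 are each a ring carbon with one hydrogen, and two further links join them. One runs through the alkene carbons, with C7 on C3 and C1 on C5, and C1 and C7 each carry one hydrogen. The other is an ester link, with the carbonyl carbon C6 on C3 and the ring oxygen O9 on C5; C6 bears a doubly bonded oxygen besides O9. In the reaction, C3-C6 breaks and C5-O9 breaks, and O9-C6 rises to a double bond, which releases C6 with both its oxygens as carbon dioxide. At the same event, C3-C7 rises to a double bond, C1-C5 rises to a double bond, and C7-C1 drops to a single bond. The new organic product is a ring of six carbons with two double bonds in a row.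

For this reaction's class there is a card (the numbers of one class's reactions, counted together), made from 34 reactions that we computed ourselves; as drawn, each is a retro-Diels-Alder loss of carbon dioxide from the bicyclic adduct of a 2-pyrone and an alkene; without exception they start from the adduct of 2-pyrone and an (E)-1,2-disubstituted alkene. The level is ωB97M-V/def2-TZVP//B3LYP-D3(BJ)/def2-SVP in the gas phase, the energies are electronic, and a barrier counts from the minimum at the reactant end of the path. The card's median barrier is 39.5 kcal/mol, and eight of ten of its barriers lie between 38.1 kcal/mol and 40.4 kcal/mol. On its own members, one left out at a time, the card's estimate errs by 0.8 kcal/mol on the mean and stays within two kcal/mol for 94% of them. Made without this reaction, the estimate is 39.5 kcal/mol. Computed, this reaction's barrier comes to 38.2 kcal/mol. Among the card's barriers this one lies at the lower edge of the span that holds eight of ten, within 0.1 kcal/mol of that end. The estimate missed by 1.3 kcal/mol, too high; that is larger than the card's mean error of 0.8 kcal/mol. At the saddle point, the card has C3-C6 between 1.77 Å and 1.81 Å in eight of ten reactions and estimates 1.79 Å; calculated: 1.77 Å; the card has C5-O9 between 2.15 Å and 2.21 Å in eight of ten reactions and estimates 2.18 Å; calculated: 2.21 Å.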